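`CC(=O)O[C:3]1=[CH:9][O:6][C:2]1(C)C`

The bonds to be made and broken lie among C2, C3, O6 and C9 in `CC(=O)O[C:3]1=[CH:9][O:6][C:2]1(C)C>>CC(=O)O[C:3]([CH:9]=[O:6])=[C:2](C)C`. As drawn, from left to right, this step is a four-electron ring opening of a 2H-oxete. The reactant is a four-membered ring of C2, C3, C9 and O6, and its one double bond joins C3 and C9. C3 bears an acetoxy group, attached through the ester oxygen; C2 bears two methyl groups; C9 bears one hydrogen. O6 is bonded to C2 and C9 and carries no substituent. The one bond drawn to break is O6-C2, and the ring opens there. O6-C9 rises to a double bond, and C9 becomes the carbon of an aldehyde group. C3-C2 rises to a double bond, and C9-C3 drops to a single bond. In the open-chain product, the aldehyde group and the acetoxy group share C3, at one end of the new carbon-carbon double bond. The level is B3LYP-D3(BJ)/def2-SVP throughout, and the kind of energy is electronic; the geometries are those optimised in the gas phase, and a solvent model enters by single-point energies on them; the zero of every barrier is the reactant at its lowest located minimum. This step's barrier is 23.7 kcal/mol in the gas phase and 21.7 kcal/mol in a conductor-like polarizable continuum model of acetonitrile, and the shift is -2.0 kcal/mol. Among the steps counted for the class, 318 in all, the shift of the barrier has -1.7 kcal/mol as its median and -2.4 kcal/mol to -0.8 kcal/mol as the span of eight in ten; this step is one of the counted; it lies within that span. As for a further step of this class, take 1.7 kcal/mol off the value in the gas phase, and the result estimates that step's barrier in the conductor-like model of acetonitrile, the margin being 0.9 kcal/mol, the farthest that the span runs from its median; that margin is on the change of medium alone; at 0.9 kcal/mol the margin is over half of the median's 1.7 kcal/mol: the rule says which way the barrier shifts rather than how far. For the step at hand, 23.7 kcal/mol less 1.7 kcal/mol gives 22.0 kcal/mol, while the conductor-like model of acetonitrile gives 21.7 kcal/mol, a distance of 0.3 kcal/mol, inside the margin; without the 1.7 kcal/mol of the rule the gap is 2.0 kcal/mol.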